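Start with what the drawing actually shows: `FC(F)(F)O[C@H:5]1[CH:8]=[CH:3][O:7]1>>FC(F)(F)O/[CH:5]=[CH:8]/[CH:3]=[O:7]`. The left-hand molecule holds a ring of four atoms, with one oxygen and one carbon-carbon double bond in it. C5 carries a hydrogen and the trifluoromethoxy group, and it is bonded to O7 and to C8. C8 bears one hydrogen, and C3, joined to O7, bears one hydrogen as well. On the right, the trifluoromethoxy group is still attached to C5, and the open chain ends in an aldehyde carbonyl at C3.

The step drawn here, read from left to right, is a four-electron ring opening of a 2H-oxete.

What has to change? O7-C5 breaks. O7-C3 rises to a double bond, C8-C5 rises to a double bond, and C3-C8 drops to a single bond. The drawing gives these bonds and says nothing on energy. How high is the saddle point that separates the two ends? And which number deserves the name barrier, when one saddle point can be quoted in several kinds of energy?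

Terms come before numbers: the level is ωB97M-V/def2-TZVP//B3LYP-D3(BJ)/def2-SVP in the gas phase and the energies are given in electronic energy, unless something else is named; a barrier is counted from the reactant at its lowest located minimum. The starting figure for this step is a barrier of 19.5 kcal/mol in electronic energy above the reactant at its lowest located minimum at ωB97M-V/def2-TZVP//B3LYP-D3(BJ)/def2-SVP in the gas phase. A sceptic asks at once what this figure omits, and the vibrations of both structures are the obvious candidate. Zero-point energy is the vibrational energy that a molecule keeps even in its lowest vibrational state. Counting that term brings a barrier of 18.2 kcal/mol in electronic energy with zero-point energy above the reactant at its lowest located minimum at ωB97M-V/def2-TZVP//B3LYP-D3(BJ)/def2-SVP in the gas phase. As a check on that move, going from electronic energy to electronic energy with zero-point energy at B3LYP-D3(BJ)/def2-SVP in the gas phase lowers the barrier, counted from the reactant at its lowest located minimum, by 1.3 kcal/mol.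

What do the thermal terms add? Enthalpy brings a barrier of 18.2 kcal/mol in enthalpy above the reactant at its lowest located minimum at ωB97M-V/def2-TZVP//B3LYP-D3(BJ)/def2-SVP in the gas phase. And what of free energy, the quantity many readers reach for? The calculation has a barrier of 18.1 kcal/mol in free energy (harmonic, 1 atm) above the reactant at its lowest located minimum at ωB97M-V/def2-TZVP//B3LYP-D3(BJ)/def2-SVP in the gas phase. Here too a check is available: going from electronic energy to free energy (harmonic, 1 atm) at B3LYP-D3(BJ)/def2-SVP in the gas phase lowers the barrier, counted from the reactant at its lowest located minimum, by 1.3 kcal/mol. Does the treatment of the low modes matter? Replacing it gives a barrier of 18.2 kcal/mol in free energy (low modes after Grimme, 1 atm) above the reactant at its lowest located minimum at ωB97M-V/def2-TZVP//B3LYP-D3(BJ)/def2-SVP in the gas phase. One convention remains open, the standard state. Changing it leaves us with a barrier of 18.1 kcal/mol in free energy (harmonic, 1 M) above the reactant at its lowest located minimum at ωB97M-V/def2-TZVP//B3LYP-D3(BJ)/def2-SVP in the gas phase. With both changes in place, the figure is a barrier of 18.2 kcal/mol in free energy (low modes after Grimme, 1 M) above the reactant at its lowest located minimum at ωB97M-V/def2-TZVP//B3LYP-D3(BJ)/def2-SVP in the gas phase.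

Where does the step lead? The step has a reaction energy in electronic energy between the minima at the two ends of the path at ωB97M-V/def2-TZVP//B3LYP-D3(BJ)/def2-SVP in the gas phase that comes to -22.3 kcal/mol. It also has a reaction energy in electronic energy between the minima at the two ends of the path at B3LYP-D3(BJ)/def2-SVP in the gas phase that comes to -27.4 kcal/mol.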